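Question: follow this step from its reactant end to its products, and state where the transition state lies, how high the barrier is and how the bonds change relative to one another.

Start at the reactant end of the path, with every atom bonded as the reactant is drawn. The reaction as drawn is `CC(C)[CH-:6][S@+:8](C)[CH:5](C)[CH3:2]>>CC(C)[CH2:6][S:8]C.C[CH:5]=[CH2:2]`. In the reactant, S8 carries a positive formal charge and three carbon substituents: C6, C5 and a methyl group. C6 carries the negative formal charge and an isopropyl group. C5 bears a methyl group and C2, and C2 is a methyl carbon that holds H2. On the product side, S8 stays bonded to C6 and its methyl group, and C5 and C2 belong to the alkene. As drawn, from left to right, this step is an alpha',beta elimination of a free sulfonium ylide over five centres, the ylide carbon taking the beta hydrogen, giving an alkene and a sulfide.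

Reading the two sides against each other, H2 must move from C2 to C6. One bond forms, H2-C6, and two bonds break, H2-C2 and C5-S8. C2-C5 rises to a double bond. The atoms run in a chain from H2 through C2, C5 and S8 to C6, and the new H2-C6 bond closes it, so the reacting atoms form a ring of five atoms at the transition state.

For the numbers, the level is B3LYP-D3(BJ)/def2-SVP in the gas phase, the energies are given in electronic energy and a barrier is counted from the minimum at the reactant end of the path, unless something else is named. Further, by bond order is meant the Wiberg bond order in the IAO basis, by charge the IAO charge.

Along the path, look at H2, bonded to C2 in the reactant, and at S8, bonded to C5. The point at 26% of the stretch of the path in which the bonds change has an electronic energy at B3LYP-D3(BJ)/def2-SVP in the gas phase of 5.8 kcal/mol above the minimum at the reactant end of the path, with 2.17 Å for H2-C6 (bond order 0.07), 1.12 Å for H2-C2 (0.88), 2.12 Å for C5-S8 (0.57).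

Where does the transition state lie? The transition state comes at 54% of the stretch of the path in which the bonds change. At this saddle point the atoms to look at are again H2, C2, C6, C5 and S8. The point at 54% of the stretch of the path in which the bonds change has an electronic energy at B3LYP-D3(BJ)/def2-SVP in the gas phase of 9.3 kcal/mol above the minimum at the reactant end of the path, with 1.73 Å for H2-C6 (bond order 0.25), 1.21 Å for H2-C2 (0.70), 2.37 Å for C5-S8 (0.40).

How high is the barrier at this point? The climb comes out as a 9.3 kcal/mol barrier at B3LYP-D3(BJ)/def2-SVP in the gas phase, in electronic energy, above the minimum at the reactant end of the path. Beside it stands an 18.5 kcal/mol barrier at ωB97M-V/def2-TZVP//B3LYP-D3(BJ)/def2-SVP in the gas phase, in electronic energy, above the minimum at the reactant end of the path.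

How far have the three bonds come by this point? The three forming and breaking bonds have made 33% of their change in bond order at the transition state, on average: by that measure (under 40% early, over 60% late) it is early; where it lies on the way, in per cent of the stretch, is another measure.

Do H2-C2 and H2-C6 change together or one after the other? Along the path H2-C2 and H2-C6 change together, and at the transition state, H2-C2 and H2-C6 are about equally far along.

And how does C5-S8 stand against these two at the transition state? At the transition state, H2-C6 is less advanced than C5-S8, and C5-S8 is further along than H2-C2 at the transition state. Along the path the bonds change in one stage.

The point at 54% of the stretch of the path in which the bonds change is not the path's end: its energy stands 45.3 kcal/mol above the minimum at the product end of the path. For the whole step, the calculation gives a -36.0 kcal/mol reaction energy at B3LYP-D3(BJ)/def2-SVP in the gas phase, in electronic energy, between the minima at the two ends of the path.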